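`CS(=O)(=O)[N:1]=[N+:3]=[N-:7].CC(C)(C)OC[C:6]#[CH:8]>>CC(C)(C)OC[c:6]1[n:7][n:3][n:1](S(C)(=O)=O)[cH:8]1`

`CS(=O)(=O)[N:1]=[N+:3]=[N-:7].Brc1ccc(C[C:6]#[CH:8])cc1>>CS(=O)(=O)[n:1]1[n:3][n:7][c:6](Cc2ccc(Br)cc2)[cH:8]1`

The two reactions shown share their class: either one, taken from left to right as drawn, is a 1,3-dipolar cycloaddition of an azide to an alkyne.

The single change between the two reactions lies in the alkyne: the tert-butoxy member carries a tert-butoxy group where the 4-bromophenyl member carries a 4-bromophenyl group. On the left-hand side of each reaction stand two molecules. One is methylsulfonyl azide, its chain running from N1, which bears the sulfur, through N3 to N7. The other is a terminal alkyne whose triple bond joins C6 to C8, with hydrogen on C8 and a methylene carbon on C6. The right-hand side of each reaction is one molecule, a triazole with a five-membered ring. In both members this ring runs from N1 through N3, N7, C6 and C8 back to N1. Two bonds are new on the right-hand side: N1-C8 and N7-C6. Gone are the triple bond between C6 and C8 and the open azide chain. On both sides of each reaction the methylene carbon stands next to C6, and the changed group is attached to that methylene carbon, two bonds from C6. In the tert-butoxy member the attached atom is the oxygen of the group. In the 4-bromophenyl member it is a ring carbon, with the bromine para to it.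

A difference of 1.0 kcal/mol or less is too close to call; above that, the lower reaction energy is the more negative or less positive one; for both members the reaction energy is taken between the separate, relaxed molecules of the two sides, right-hand side less left-hand side; neither the kind of energy nor the level changes: each number is an electronic reaction energy at B3LYP-D3(BJ)/def2-SVP; in the solvent model no structure is relaxed again: reactants and products stand as optimised in the gas phase.

The tert-butoxy member has a reaction energy of -70.4 kcal/mol in the gas phase, the 4-bromophenyl member one of -68.9 kcal/mol; the tert-butoxy member's reaction energy is the lower of the two, by 1.5 kcal/mol.

In a conductor-like polarizable continuum model of toluene, -69.8 kcal/mol is computed as the reaction energy of the tert-butoxy member, -68.6 kcal/mol as that of the 4-bromophenyl member: a difference of 1.2 kcal/mol, and the tert-butoxy member lies lower.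

The 4-bromophenyl member's reaction energy less the tert-butoxy member's equals the energy of an exchange on paper, in which the 4-bromophenyl member's reaction runs forwards and the tert-butoxy member's backwards.

Putting the conductor-like model of toluene in place of the gas phase shifts the tert-butoxy member's reaction energy by +0.6 kcal/mol and the 4-bromophenyl member's by +0.3 kcal/mol: the difference goes from +1.5 kcal/mol to +1.2 kcal/mol, a change of 0.3 kcal/mol.

Within the class (420 counted pairs from 327 reactions), 0.2 kcal/mol is the median size of a difference's change, 0.6 kcal/mol that of a reaction energy's shift; in eight pairs out of ten the change is 0.6 kcal/mol or less; 264 pairs can be ranked in the gas phase, and in the conductor-like model of toluene the ranking is unchanged in 237, reversed in none and lost, as too close, in 27; this pair was itself counted.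

For a pair of the class that was not counted, take the difference as it stands in the gas phase and use that value in the conductor-like model of toluene: eight pairs out of ten stay within 0.6 kcal/mol; the ranking is kept in 237 of 264 ranked pairs; the 0.2 kcal/mol of a difference compares with 0.6 kcal/mol for a reaction energy on its own: at least double; the counts compare one setting with the other and give no verdict on the continuum model.

The rule, applied to this pair, misses by 0.3 kcal/mol, within the 0.6 kcal/mol allowed; in the gas phase as in the conductor-like model of toluene, the lower reaction energy belongs to the tert-butoxy member.

How often such an estimate holds was counted on some computed cases of the class; for further cases it may hold less often.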